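Here is our step on the whiteboard: `c1cc(ccc1-n1c(ncc1)C)C(c1n([c:5](nc1CC)[O-:8])C(=O)C)=O.[CH3:6][Br:3]>>C(c1ccc(-n2ccnc2C)cc1)(c1n([c:5](nc1CC)[O:8][CH3:6])C(C)=O)=O.[Br-:3]`. The forecaster pictured O8 attacking C6 from the side opposite the bromine. The drawing shows an SN2 attack on an alkyl halide by an aryloxide. We read off the board that O8 sits on C5 and bears the negative charge, that C6 carries three hydrogens and the bromine, and that an acetyl group stands on the ring nitrogen next to C5. The bond O8-C6 forms and C6-Br3 breaks.

The forecaster judged the methyl carbon to be open to attack. The forecaster assumed the neighbouring acetyl group would pose no serious obstacle to so small a group. The forecaster reasoned that the main factor was the charge on O8. The forecaster argued that this charge was spread through C5 into the ring and its carbonyl groups. It concluded that the anion would be a soft and rather weak nucleophile. It reasoned that forming the new carbon-oxygen bond would sacrifice that spread of charge.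

How high should the barrier be? The forecaster reasoned that ion-dipole attraction would bring the saddle point to around or a little above the separated partners in electronic energy. It argued that bringing two species together would then cost free energy through lost translation and rotation. It guessed its barrier from these two terms.

And how should the bonds look? The forecaster expected a fairly central to slightly late transition state from a weak nucleophile. It expected C6-Br3 to be stretched beyond its normal length and O8-C6 to stay longer than in the product.

Now we turn to the calculation: the scale is gas-phase free energy (Grimme's treatment of low modes, 1 atm and 298 K), from the separated molecules, where nothing else is named. A neural network potential named OrbMol v2 produced both geometries and energies. This step carries a reaction energy of 17.6 kcal/mol, between the separated, relaxed molecules of both sides. For the climb we have a 23.0 kcal/mol barrier. The blind guess of 14.0 kcal/mol for the barrier ended up 9.0 kcal/mol too low. One initial conformer stands behind the barrier.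

For the bonds, the charges and the Wiberg bond orders come from GFN2-xTB. The substrate has given up charge at the transition state, and the bromomethane has taken up charge at the saddle point. We read an O8-C6 bond order of 0.42 at the saddle point, a C6-Br3 bond order of 0.47 and a C5-O8 bond order of 1.36.

Now the lengths. The forming bond shows O8-C6 measuring 1.88 Å in the transition state, set beside O8-C6 of length 1.47 Å at the product end. The blind forecast of 2.00 Å for O8-C6 in the transition state turned out 0.12 Å too long. The breaking bond has C6-Br3 at 1.96 Å in the path's first minimum and C6-Br3 measuring 2.52 Å at the transition state. The forecast of 2.33 Å for C6-Br3 proved 0.19 Å too short. The potential approximates ωB97M-V/def2-TZVPD. In a polar solvent, which stabilises the halide ion, such an alkylation as a rule runs downhill; the uphill reaction energy holds for the gas phase.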